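All the forecaster could see were the two structures, the bonds that change, the level and the medium; it could see no number from the calculation. As a chemist I would start at the same place, with the drawing: `CO[C:8]([CH:1]=[CH2:6])=[CH2:2].c1cc(C[CH:4]=[O:3])ccn1>>CO[C:8]1=[CH:1][CH2:6][C@H:4](Cc2ccncc2)[O:3][CH2:2]1`. As drawn, from left to right, this step is a hetero-Diels-Alder reaction of a diene with a heterodienophile. Partner A is `[CH2:6]=[CH:1][C:8](=[CH2:2])OC`, which bears C1, C2, C6 and C8, and partner B is `[O:3]=[CH:4]Cc1ccncc1`, which bears O3 and C4.

Read the drawing first. C8 carries the methoxy group and is bonded to C1 and C2, and C1 is bonded to C6, so C2 and C6 are the two ends of the diene. Partner B has its aldehyde group at C4 and O3, and a methylene link joins that group to the pyridine ring. C6-C4 and C2-O3 form and close a ring of six atoms: C6, C1, C8, C2, O3 and C4. In the same step C4-O3 drops to a single bond, C6-C1 and C8-C2 drop to single bonds, and C1-C8 rises to a double bond.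

The forecaster reasoned that the methoxy group would raise the highest filled orbital of the diene. It expected the aldehyde to be a weak partner with nothing to activate it. From those two points it guessed a figure for the barrier. It pictured C4 as the electrophilic site and C6 as the accessible end of the diene. It expected C6-C4 to be the shorter of the two forming bonds at the transition state, with C2-O3 still long. The forecaster concluded that an electron-rich diene and an unactivated aldehyde would give an early transition state.

Now the calculation. The optimised saddle point has a single imaginary frequency of 583i cm-1. Along the path the bonds change in one stage. In the finished ring the optimised structure has C6-C4 measuring 1.53 Å at the product end of the path and C2-O3 measuring 1.41 Å. For the new carbon-carbon bond, the geometry has C6-C4 measuring 1.91 Å at the transition state. The forecast of 2.10 Å for C6-C4 was 0.19 Å too long. The new carbon-oxygen bond appears with C2-O3 measuring 2.14 Å. The forecast of 2.65 Å for C2-O3 was 0.51 Å too long.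

Distances alone leave open how far the electrons have moved, and for that I turn to bond orders: by bond order is meant the Wiberg bond order in the IAO basis, by charge the IAO charge, at B3LYP-D3(BJ)/def2-SVP. The two new bonds appear as C6-C4 with a bond order of 0.54 at the transition state and C2-O3 with a bond order of 0.32. Of the three double bonds as drawn, the optimised structure has C4-O3 with a bond order of 1.41, C6-C1 with a bond order of 1.37 and C8-C2 with a bond order of 1.43. The drawn single bond of the diene appears as C1-C8 with a bond order of 1.34. The two forming bonds have made 43% of their change in bond order on average. The blind forecast that the transition state would be early does not hold: the saddle point is central. At the transition state, C6-C4 is further along than C2-O3. C6-C4 makes up 74% of the stretching of the two forming bonds in the imaginary mode. The step has a synchronicity of 0.75 at the transition state.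

On the orbitals of the two partners, the gap from the HOMO of partner A to the LUMO of partner B at B3LYP-D3(BJ)/def2-SVP, 5.0 eV, is smaller than the gap from the HOMO of partner B to the LUMO of partner A at B3LYP-D3(BJ)/def2-SVP, 6.2 eV.

Next comes the cost of the step. Here the level is ωB97M-V/def2-TZVP//B3LYP-D3(BJ)/def2-SVP in the gas phase, energies are told in electronic energy and a barrier is measured from the separated molecules, save where something else is named. Each partner has to be bent into its transition-state shape, and the electronic distortion energy of partner B at B3LYP-D3(BJ)/def2-SVP in the gas phase, 18.2 kcal/mol, is smaller than that of partner A, 27.3 kcal/mol. The 27.3 kcal/mol of electronic energy to distort partner A, the 18.2 kcal/mol of electronic energy to distort partner B and the electronic interaction energy of -26.1 kcal/mol between them add up to the barrier of 19.4 kcal/mol in electronic energy above the separated molecules at B3LYP-D3(BJ)/def2-SVP in the gas phase. Over the whole step, from the two starting molecules to the ring, the calculation has a reaction energy of -29.0 kcal/mol between the separate, relaxed molecules of the two sides, in electronic energy at ωB97M-V/def2-TZVP//B3LYP-D3(BJ)/def2-SVP in the gas phase. For the height of the climb, the step has a barrier that comes to 27.0 kcal/mol above the separated molecules, in electronic energy at ωB97M-V/def2-TZVP//B3LYP-D3(BJ)/def2-SVP in the gas phase. The blind forecast of 24.0 kcal/mol for the barrier in electronic energy above the separated molecules at ωB97M-V/def2-TZVP//B3LYP-D3(BJ)/def2-SVP in the gas phase was 3.0 kcal/mol too low.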